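At the reactant end of the path, before any bond has started to change, the two partners are whole molecules with every atom in its drawn place. The step as drawn is `C=CC[N+:7](=[CH2:5])[O-:3].COC(=O)[CH:4]=[CH2:2]>>C=CC[N:7]1[CH2:5][CH2:2][C@H:4](C(=O)OC)[O:3]1`. The step drawn here, read from left to right, is a 1,3-dipolar cycloaddition of a nitrone to an alkene.

The nitrone `C=CC[N+:7](=[CH2:5])[O-:3]` holds a three-atom chain of C5, N7 and O3. C5 is a methylene carbon double-bonded to N7, N7 carries a formal positive charge, and O3, bonded to N7 alone, carries a formal negative charge. N7 also bears an allyl group, attached through its methylene carbon. The carbon-carbon double bond at the other end of that group carries no label and is drawn unchanged on both sides of the reaction. The alkene `[CH2:2]=[CH:4]C(=O)OC` is methyl acrylate. Its double bond joins C2, a methylene end bearing two hydrogens, to C4, which bears one hydrogen and the methyl ester group. The ester carbon is attached directly to C4, and C5 and C2 carry no substituent other than hydrogen.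

Two bonds form in this step, and they join the ends of the chain to the ends of the double bond: C5-C2 is one new bond, and O3-C4 is the other. The oxygen end of the nitrone therefore meets the ester-bearing carbon, and the methylene end of the nitrone meets the methylene end of the alkene. In the same step C5-N7 drops to a single bond, and C2-C4 drops to a single bond. N7-O3 is drawn as a single bond at both ends of the step. Every atom of both partners stays in the product, which carries no formal charges.

The product `C=CC[N:7]1[CH2:5][CH2:2][C@H:4](C(=O)OC)[O:3]1` holds a ring of five atoms, in the sequence N7, C5, C2, C4, O3, with O3 bonded back to N7. The allyl group stays on N7, and the methyl ester group stays on C4, next to O3 in the ring. C4 is a stereocentre, drawn with one configuration.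

The shape of the transition state is endo, with the ester carbonyl group s-cis to the reacting C2-C4 double bond, and at the saddle point the reacting atoms form a ring of five atoms. How far along the path from one end to the other does that saddle point lie?

Counted from the complex of the two partners, the energies are electronic, at B3LYP-D3(BJ)/def2-SVP in the gas phase; how far a bond has come is measured by the share made of its change in Wiberg bond order from end to end of the path. The step has a barrier of 10.0 kcal/mol and a reaction energy of -20.4 kcal/mol. At the saddle point C5-C2 measures 2.05 Å (bond order 0.47) and O3-C4 measures 2.26 Å (bond order 0.27). 38%: so far, on the mean, the two forming bonds have come at the saddle point; over 415 steps of the class, computed alike, the median is 39%, and the middle eight tenths run from 30% to 42%: this step lies inside that span. Halved at the median of their reaction energies, -20.9 kcal/mol, these steps show a median of 37% at the saddle points of the more downhill half and of 41% in the other half: in this class the bonds have come less far at the saddle points of the more downhill steps; this step is of the less downhill half. Beside two other classes computed alike, from the most downhill on, each with its median reaction energy and the median of how far the bonds have come at its saddle points: a 1,3-dipolar cycloaddition of a nitrile sulfide to an alkyne, 205 steps: -75.4 kcal/mol, 18%; this step's class, 415 steps: -20.9 kcal/mol, 39%; a 1,3-dipolar cycloaddition of nitrous oxide to an alkene, 71 steps: +0.9 kcal/mol, 42%. Eight of ten or more of the steps of this step's class keep within 9 points of its median; allow for as much on a next step of the class; less far the more downhill that next step is. At the more reliable ωB97M-V/def2-TZVP the median reaction energy for the 1,3-dipolar cycloaddition of nitrous oxide to an alkene would be about -5 kcal/mol in place of +0.9 kcal/mol, so over half of the steps counted for it are downhill, not uphill.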